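`Clc1cccc(-c2cc[n:1][c:9]([N:2]=[N+:4]=[N-:6])c2)c1`

One bond has to be made here, N1-N6, and none has to be broken outright: N6, the end nitrogen of the azide, forms a bond to N1, the nitrogen of the pyridine ring, and C9-N2 gains double-bond character in the same step. The whole change is `Clc1cccc(-c2cc[n:1][c:9]([N:2]=[N+:4]=[N-:6])c2)c1>>Clc1cccc(-c2cc[n:1]3[n:6][n:4][n:2][c:9]3c2)c1`.

The starting material is `[N-]=[N+]=Nc1cc(-c2cccc(Cl)c2)ccn1`, a pyridine with two groups on it; with its atoms labelled, it is `Clc1cccc(-c2cc[n:1][c:9]([N:2]=[N+:4]=[N-:6])c2)c1`. The azide stands on C9, the ring carbon next to N1, and is attached through N2. Its chain runs N2, N4, N6, with the formal plus charge on N4 and the formal minus charge on N6. N1 carries no group of its own: its two neighbours are C9 and a ring carbon with a hydrogen. The other neighbour of C9 is also a ring carbon with a hydrogen. The second group is a chlorophenyl ring, and it stands on the ring carbon opposite N1. Its chlorine is meta to the carbon-carbon bond that joins the two rings.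

The product is `Clc1cccc(-c2cc[n:1]3[n:6][n:4][n:2][c:9]3c2)c1`, an isomer of the starting material: no atom comes or goes, and no hydrogen moves. It has a five-membered ring fused to a six-membered ring. The new ring runs N1, N6, N4, N2, C9 and back to N1, which makes four nitrogens and one carbon. N1 and C9 are the two atoms shared by both rings. As drawn, the product carries no formal charges. The chlorophenyl group ends up on the same ring carbon as before, outside the new ring, and the chlorine stays on the same carbon of the phenyl ring.

57 reactions that we have computed ourselves make up a card of this reaction's class: each, as drawn, an azide-tetrazole ring closure, each with a path that joins its two ends; all of them start from a 2-azidopyridine with a group at position 4. The level is ωB97M-V/def2-TZVP//B3LYP-D3(BJ)/def2-SVP in the gas phase, the energies are electronic, and a barrier counts from the minimum at the reactant end of the path. On the card the middle eight tenths of the barriers run from 19.7 kcal/mol to 20.4 kcal/mol, around a median of 20.1 kcal/mol. How far such an estimate carries, the members show: left out in turn and given the median of the others, they are missed by 0.2 kcal/mol on the mean; for 100% of them the estimate lies within two kcal/mol. Left out in its turn, this reaction is given 20.1 kcal/mol. Calculated, the barrier is 20.2 kcal/mol. Against the card's middle eight tenths this barrier lies inside the span. The estimate is 0.1 kcal/mol too low; this miss is about as large as the card's mean error, 0.2 kcal/mol. At the saddle point, for N1-N6 the card's middle eight tenths run from 1.97 Å to 1.99 Å, the card's estimate is 1.98 Å, the calculated length 1.98 Å. The saddle point is early, judged by how far the bond changes have come.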